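`CN(C)[C:8]([O:2][CH2:3][C:7](c1ccccc1)=[CH2:9])=[S:6]`

A dimethylamino group sits on C8, which also carries S6 by a double bond and O2 by a single bond. A phenyl group sits on C7, the middle carbon of the three-carbon unit that runs from C3 to C9. The reaction as drawn is `CN(C)[C:8]([O:2][CH2:3][C:7](c1ccccc1)=[CH2:9])=[S:6]>>CN(C)[C:8](=[O:2])[S:6][CH2:9][C:7](c1ccccc1)=[CH2:3]`.

The step drawn here, read from left to right, is a concerted [3,3] rearrangement of an O-allylic thiono compound to the S-allylic thiolo compound. S6-C9 forms and O2-C3 breaks. C8-O2 rises to a double bond and S6-C8 drops to a single bond. C3-C7 rises to a double bond and C7-C9 drops to a single bond. The reacting atoms form a ring of six atoms, in a chair shape.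

From the structures one would expect the dimethylamino group to make the sulfur end eager to bond to C9, and that should ease the shift. The forecaster reasoned, mistakenly, that the phenyl group on C7 would spread the positive character building on the allyl fragment; such a charge sits on the end carbons and does not spread into a group on the middle one. The forecaster inferred its barrier from the gentle heating it assumed such a shift would need. For the energy of reaction, the forecaster argued that the gain of the carbonyl should outweigh the trade of a carbon-oxygen single bond for a weaker carbon-sulfur one. It also reasoned that nitrogen would conjugate more strongly with the carbonyl than with the thiocarbonyl, which is mistaken, as nitrogen donates more strongly into a thiocarbonyl.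

The level is ωB97M-V/def2-TZVP//B3LYP-D3(BJ)/def2-SVP in the gas phase and the energies are given in electronic energy, unless something else is named; a barrier is counted from the reactant at its lowest located minimum. The calculation finds a 32.9 kcal/mol barrier in electronic energy above the reactant at its lowest located minimum at ωB97M-V/def2-TZVP//B3LYP-D3(BJ)/def2-SVP in the gas phase. As to the height of the saddle point, the blind forecast of 25.0 kcal/mol for the barrier in electronic energy above the reactant at its lowest located minimum at ωB97M-V/def2-TZVP//B3LYP-D3(BJ)/def2-SVP in the gas phase lies 7.9 kcal/mol under the calculated value.

The same saddle point can be quoted in other kinds of energy. With zero-point energy included, the step has a 31.2 kcal/mol barrier in electronic energy with zero-point energy above the reactant at its lowest located minimum at ωB97M-V/def2-TZVP//B3LYP-D3(BJ)/def2-SVP in the gas phase. The enthalpy of activation is the difference in enthalpy between the saddle point and the reactant, the part of the free energy of activation that carries no entropy term. For this step the computed value is a 31.0 kcal/mol barrier in enthalpy above the reactant at its lowest located minimum at ωB97M-V/def2-TZVP//B3LYP-D3(BJ)/def2-SVP in the gas phase. Free energy comes next, as a 32.3 kcal/mol barrier in free energy (harmonic, 1 atm) above the reactant at its lowest located minimum at ωB97M-V/def2-TZVP//B3LYP-D3(BJ)/def2-SVP in the gas phase. Treating the low modes separately gives a 31.7 kcal/mol barrier in free energy (low modes after Grimme, 1 atm) above the reactant at its lowest located minimum at ωB97M-V/def2-TZVP//B3LYP-D3(BJ)/def2-SVP in the gas phase. A change of standard state then gives a 32.3 kcal/mol barrier in free energy (harmonic, 1 M) above the reactant at its lowest located minimum at ωB97M-V/def2-TZVP//B3LYP-D3(BJ)/def2-SVP in the gas phase. The corresponding entry with the low modes treated separately is a 31.7 kcal/mol barrier in free energy (low modes after Grimme, 1 M) above the reactant at its lowest located minimum at ωB97M-V/def2-TZVP//B3LYP-D3(BJ)/def2-SVP in the gas phase.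

The geometries can also be kept while the functional changes: with the saddle point and the minima on both sides kept as optimised at B3LYP-D3(BJ)/def2-SVP, the barrier in electronic energy above the reactant at its lowest located minimum in the gas phase comes to 27.6 kcal/mol at B3LYP-D3(BJ)/def2-SVP, 34.5 kcal/mol at M06-2X/6-31G(d), 33.0 kcal/mol at ωB97X-D/def2-TZVP and 32.9 kcal/mol at ωB97M-V/def2-TZVP. Set against B3LYP-D3(BJ)/def2-SVP, M06-2X/6-31G(d)//B3LYP-D3(BJ)/def2-SVP raises the barrier, counted from the reactant at its lowest located minimum, by 6.9 kcal/mol, both in electronic energy in the gas phase. Set against B3LYP-D3(BJ)/def2-SVP, ωB97X-D/def2-TZVP//B3LYP-D3(BJ)/def2-SVP raises the barrier, counted from the reactant at its lowest located minimum, by 5.4 kcal/mol, both in electronic energy in the gas phase.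

Continuum models of solvent come last. For acetonitrile, going from the gas phase to a conductor-like polarizable continuum model of acetonitrile at B3LYP-D3(BJ)/def2-SVP, in electronic energy, moves the barrier, counted from the reactant at its lowest located minimum, by 0.9 kcal/mol, which counts as about the same; going from the gas phase to the SMD (solvation model based on density) continuum model of acetonitrile at B3LYP-D3(BJ)/def2-SVP, in electronic energy, lowers the barrier, counted from the reactant at its lowest located minimum, by 1.1 kcal/mol. For toluene, going from the gas phase to a conductor-like polarizable continuum model of toluene at B3LYP-D3(BJ)/def2-SVP, in electronic energy, moves the barrier, counted from the reactant at its lowest located minimum, by 0.5 kcal/mol, which counts as about the same; going from the gas phase to the SMD (solvation model based on density) continuum model of toluene at B3LYP-D3(BJ)/def2-SVP, in electronic energy, moves the barrier, counted from the reactant at its lowest located minimum, by 0.4 kcal/mol, which counts as about the same.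

The step leads on to the product. The two sides differ by a -13.0 kcal/mol reaction energy in electronic energy between the separate, relaxed molecules of the two sides at ωB97M-V/def2-TZVP//B3LYP-D3(BJ)/def2-SVP in the gas phase. The blind forecast of -17.0 kcal/mol for the reaction energy in electronic energy between the separate, relaxed molecules of the two sides at ωB97M-V/def2-TZVP//B3LYP-D3(BJ)/def2-SVP in the gas phase lies 4.0 kcal/mol under the calculated value. The path has a -11.2 kcal/mol reaction energy in electronic energy between the minima at the two ends of the path at ωB97M-V/def2-TZVP//B3LYP-D3(BJ)/def2-SVP in the gas phase. The optimisation itself has a -10.9 kcal/mol reaction energy in electronic energy between the minima at the two ends of the path at B3LYP-D3(BJ)/def2-SVP in the gas phase.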